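On our board stands `COC(=O)CC[C:1]#[CH:6].C[S:9][OH:2]>>COC(=O)CC[C:1](=[CH2:6])[S@@:9](C)=[O:2]`, and the bonds to name are these: C6-H2 forms, C1-S9 forms, O2-H2 breaks. C6-C1 is drawn triple on the left and double on the right, and S9-O2 single on the left and double on the right. C6 is the terminal carbon of the alkyne, and C1 carries the chain with the ester group. S9 keeps its methyl group and stays bonded to O2, and H2 moves from O2 to C6. The step drawn here, read from left to right, is a syn addition of a sulfenic acid to an alkyne over five centres, giving the vinyl sulfoxide. What do we want to know? How high is the saddle point of this step? In which kind of energy do we quote it, and from which zero do we count it?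

We need a convention before we write anything down: unless something else is named, an energy here is an electronic energy at ωB97M-V/def2-TZVP on geometries from B3LYP-D3(BJ)/def2-SVP in the gas phase and a barrier is counted from the separated molecules. On that footing the calculation arrives at a barrier of 12.2 kcal/mol in electronic energy above the separated molecules at ωB97M-V/def2-TZVP//B3LYP-D3(BJ)/def2-SVP in the gas phase. Now we go through the kinds of energy one at a time. Zero-point energy comes next, with a barrier of 11.1 kcal/mol in electronic energy with zero-point energy above the separated molecules at ωB97M-V/def2-TZVP//B3LYP-D3(BJ)/def2-SVP in the gas phase. The enthalpy of activation is the enthalpy of the transition state minus the enthalpy of the starting molecules, the heat taken up at constant pressure on reaching the saddle point. For enthalpy we write down a barrier of 10.3 kcal/mol in enthalpy above the separated molecules at ωB97M-V/def2-TZVP//B3LYP-D3(BJ)/def2-SVP in the gas phase. Free energy brings us to a barrier of 23.7 kcal/mol in free energy (harmonic, 1 atm) above the separated molecules at ωB97M-V/def2-TZVP//B3LYP-D3(BJ)/def2-SVP in the gas phase. We now change the treatment of the low modes, and the board carries a barrier of 24.3 kcal/mol in free energy (low modes after Grimme, 1 atm) above the separated molecules at ωB97M-V/def2-TZVP//B3LYP-D3(BJ)/def2-SVP in the gas phase. Changing the standard state in the harmonic treatment gives a barrier of 21.8 kcal/mol in free energy (harmonic, 1 M) above the separated molecules at ωB97M-V/def2-TZVP//B3LYP-D3(BJ)/def2-SVP in the gas phase. With both changes in place, we have a barrier of 22.4 kcal/mol in free energy (low modes after Grimme, 1 M) above the separated molecules at ωB97M-V/def2-TZVP//B3LYP-D3(BJ)/def2-SVP in the gas phase.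

All of these count from the separated molecules. From where else can we count? The calculation has a barrier of 20.4 kcal/mol in electronic energy above the complex of the two partners at ωB97M-V/def2-TZVP//B3LYP-D3(BJ)/def2-SVP in the gas phase. In free energy we note a barrier of 20.2 kcal/mol in free energy (harmonic, 1 M) above the complex of the two partners at ωB97M-V/def2-TZVP//B3LYP-D3(BJ)/def2-SVP in the gas phase. How far apart do the two zeros lie? Counted from the complex of the two partners the barrier in electronic energy at B3LYP-D3(BJ)/def2-SVP in the gas phase is 12.1 kcal/mol higher than counted from the separated molecules. One caution: in a basis of this size each partner borrows the other's basis functions once the two are close, which lowers the complex and the transition state by a few kcal/mol against the separated molecules (basis-set superposition). Where does the step lead? The path shows a reaction energy of -15.3 kcal/mol in electronic energy between the minima at the two ends of the path at B3LYP-D3(BJ)/def2-SVP in the gas phase. The step shows a reaction energy of -23.4 kcal/mol in electronic energy between the minima at the two ends of the path at ωB97M-V/def2-TZVP//B3LYP-D3(BJ)/def2-SVP in the gas phase.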